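`C[SiH:1](C)[CH2:6]/[CH:2]=[CH:9]/c1cc(F)cc(F)c1>>C[SiH:1](C)[C@H:9](c1cc(F)cc(F)c1)[CH:2]=[CH2:6]`

`CC(C)C/[CH:9]=[CH:2]/[CH2:6][SiH:1](C)C>>CC(C)C[C@H:9]([CH:2]=[CH2:6])[SiH:1](C)C`

Read from left to right, both reactions drawn here are of one class: each is a 1,3-silyl shift of an allylsilane.

Both members share one frame: the silicon atom Si1 bears two methyl groups and one hydrogen and is attached to the methylene carbon C6, C6 is joined to the alkene carbon C2, and C2 is double-bonded to C9. In each reaction Si1-C9 forms and Si1-C6 breaks, so the dimethylsilyl group changes its place from C6 to C9. In the same step, C6-C2 rises to a double bond and C2-C9 drops to a single bond. The one group that differs stands on C9, an atom that gains a bond to Si1. In the 3,5-difluorophenyl member it is a benzene ring attached to C9 through one ring carbon, with two fluorine atoms, each meta to that carbon. In the isobutyl member it is a saturated chain attached to C9 through a methylene carbon, which is bonded to a carbon bearing two methyl groups. Each product is a terminal alkene with C6 as its methylene end. Its C9 is a saturated carbon carrying four different substituents: hydrogen, the dimethylsilyl group, the vinyl unit of C2 and C6, and the varied group. Each product is drawn with one configuration at C9.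

No lower barrier is named where the two lie within 1.0 kcal/mol; each structure is optimised at B3LYP-D3(BJ)/def2-SVP, and the harmonic frequencies are computed on it at the same level; a barrier means, for both members, the height above the reactant at its lowest located minimum; the barriers are told at B3LYP-D3(BJ)/def2-SVP, in the gas phase, all of them; 298.15 K and 1 atm, ideal gas, are the conditions of the free energies. In electronic energy the calculation gives 47.5 kcal/mol for the 3,5-difluorophenyl member and 51.3 kcal/mol for the isobutyl member, a gap of 3.8 kcal/mol with the 3,5-difluorophenyl member as the lower. For the 3,5-difluorophenyl member the barrier in free energy is 47.4 kcal/mol, for the isobutyl member it is 51.3 kcal/mol: the two lie 3.9 kcal/mol apart, and the 3,5-difluorophenyl member has the lower barrier. Between electronic energy and free energy the two barriers move by -0.1 kcal/mol (the 3,5-difluorophenyl member) and 0.0 kcal/mol (the isobutyl member); taken as the isobutyl member's barrier less the 3,5-difluorophenyl member's, the gap is +3.8 kcal/mol in electronic energy and +3.9 kcal/mol in free energy, a move of 0.1 kcal/mol. Among 245 counted pairs that 186 reactions of the class form, a single barrier moves by a median of 0.4 kcal/mol, the gap of a pair by a median of 0.3 kcal/mol, signs left aside; eight of ten gaps keep within 0.6 kcal/mol; where the gap is called in electronic energy, in 158 pairs, the order holds in free energy in 145, turns in none and is too close to call in 13; this pair is one of those counted. With a further pair of the class in view, the estimate of the gap in free energy is the gap in electronic energy, to within 0.6 kcal/mol in eight cases of ten; a barrier by itself moves by 0.4 kcal/mol in the median, more than a gap (0.3 kcal/mol) but less than twice as far; the 0.6 kcal/mol comes from the spread of the gaps' moves and holds nothing of the error of the harmonic treatment. For this pair the gap's move is 0.1 kcal/mol: within the 0.6 kcal/mol of eight in ten; the order of the two holds, with the 3,5-difluorophenyl member the lower in electronic energy as in free energy.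

How often such an estimate holds was counted on some computed cases of the class; for further cases it may hold less often.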